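We stand at the board and begin with the frontier orbitals of the two molecules in `COC(C)(C)[C:1]#[CH:2].C[S:7][OH:8]>>COC(C)(C)[C:1](=[CH2:2])[S@@:7](C)=[O:8]`. Partner A is `[CH:2]#[C:1]C(C)(C)OC`, which bears C1 and C2, and partner B is `C[S:7][OH:8]`, which bears H8, S7 and O8. The step drawn here, read from left to right, is a syn addition of a sulfenic acid to an alkyne over five centres, giving the vinyl sulfoxide. Partner A carries the HOMO of partner A at -7.0 eV at B3LYP-D3(BJ)/def2-SVP and the LUMO of partner A at 0.9 eV at B3LYP-D3(BJ)/def2-SVP. Partner B carries the HOMO of partner B at -6.1 eV at B3LYP-D3(BJ)/def2-SVP and the LUMO of partner B at -0.1 eV at B3LYP-D3(BJ)/def2-SVP. Which pairing of occupied and empty orbital lies closer? The gap from the HOMO of partner A to the LUMO of partner B at B3LYP-D3(BJ)/def2-SVP, 6.9 eV, and the gap from the HOMO of partner B to the LUMO of partner A at B3LYP-D3(BJ)/def2-SVP, 7.1 eV, are about the same. We keep open the question of which partner gives electrons, and we turn to the drawing.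

C1 and C2 are the two alkyne carbons. C2 is the terminal one, and C1 is joined to a carbon that bears two methyl groups and a methoxy group. In partner B, S7 bears a methyl group and O8, and O8 bears H8. Two bonds form, C2-H8 and C1-S7, and one breaks, O8-H8. The triple bond C2-C1 becomes a double bond in the drawing, and so does the single bond S7-O8. All of this happens in the same step, and three questions now stand on the board. How long are these bonds at the saddle point? How far has each one come? Where does the saddle point lie between the two ends?

We reach the saddle point, which has a single imaginary frequency of 385i cm-1. The optimised structure there has lengths of 1.57 Å for C2-H8 and 2.32 Å for C1-S7 and 1.09 Å for O8-H8 at the transition state. To measure progress we need a scale, and the charges are IAO charges and the bond orders are of Wiberg's kind, in the IAO basis, at B3LYP-D3(BJ)/def2-SVP. C2-H8 stands at 28% of its change in bond order at the transition state; C1-S7 stands at 46% of its change in bond order; O8-H8 stands at 28% of its change in bond order. Which of the two new bonds has come further? At the transition state, C2-H8 is less advanced than C1-S7. And what of the two bonds at H8, the one it leaves and the one it joins? Along the path O8-H8 and C2-H8 change together. Over the whole path, along the path the bonds change in one stage. As for the position, on average the three forming and breaking bonds stand at 34% of their change in bond order at the transition state, and the saddle point is early.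

Now we return to the open question of the electrons. Partner B has given up 0.21 e of charge at the transition state, and partner A has taken up 0.21 e of charge at the transition state. On S7 we set 0.32 e on S7 at the reactant end of the path beside 0.63 e on S7 at the transition state.

Next come the energies. What follows is free energy (harmonic, 1 M) at ωB97M-V/def2-TZVP on geometries from B3LYP-D3(BJ)/def2-SVP in the gas phase, with each barrier counted from the separated molecules, wherever nothing else is named. For this step the calculation gives a 21.0 kcal/mol barrier above the separated molecules, in free energy (harmonic, 1 M) at ωB97M-V/def2-TZVP//B3LYP-D3(BJ)/def2-SVP in the gas phase. What does it cost, in electronic energy, to bend each partner into shape? The electronic distortion energy of partner B at B3LYP-D3(BJ)/def2-SVP in the gas phase, 10.2 kcal/mol, is smaller than that of partner A, 21.8 kcal/mol. The 21.8 kcal/mol of electronic energy to distort partner A, the 10.2 kcal/mol of electronic energy to distort partner B and the electronic interaction energy of -27.5 kcal/mol between them add up to the barrier of 4.5 kcal/mol in electronic energy above the separated molecules at B3LYP-D3(BJ)/def2-SVP in the gas phase. Where does the step end, in free energy? The vinyl sulfoxide stands at the end of the path, with a reaction energy that comes to -17.1 kcal/mol between the separate, relaxed molecules of the two sides, in free energy (harmonic, 1 M) at ωB97M-V/def2-TZVP//B3LYP-D3(BJ)/def2-SVP in the gas phase.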